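`C[C:7]1=[C:9](C(F)F)[CH2:3][N:5]=[N:1][CH2:4]1`

Look at the ring with me, and start with what is hanging on it. A methyl group sits on C7 and a difluoromethyl group sits on C9, and these two carbons share the double bond of the ring. Next to them stand two methylene carbons: C3 is bonded to C9 and to N5, and C4 is bonded to C7 and to N1. So neither substituent stands on C3 or C4; those two carbons carry only hydrogens besides their ring bonds. N1 and N5 are joined by a double bond, and each nitrogen has one ring carbon as its other neighbour. The ring counts six atoms.

Here is the step as drawn: `C[C:7]1=[C:9](C(F)F)[CH2:3][N:5]=[N:1][CH2:4]1>>C[C:7]([C:9](C(F)F)=[CH2:3])=[CH2:4].[N:5]#[N:1]`.

As drawn, from left to right, this step is a retro-Diels-Alder loss of dinitrogen from a 3,6-dihydropyridazine to a diene.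

Which bonds have to change? Compare the two sides of the arrow and you can read it off. C3-N5 and C4-N1 break. C3-C9 rises to a double bond, C7-C4 rises to a double bond, and C9-C7 drops to a single bond. The two nitrogens leave joined by a triple bond.

What would you expect from the drawing alone? The forecaster reasoned that one pericyclic fragmentation would carry the ring to the products through one transition state. The forecaster thought that the difluoromethyl group would pull electron density inductively from C9 and hence from its neighbour C3. It expected C3-N5 to be slightly more polarized and ready to lengthen, so it expected C3-N5 to run slightly ahead of C4-N1. The forecaster judged this asymmetry to be mild, and it concluded that both bonds would still change within the same stage. The forecaster inferred its barrier figure from the mistaken premise that such six-membered azo rings need gentle heating to shed dinitrogen; in fact, dihydropyridazines of this kind lose it well below room temperature. The forecaster reasoned that dinitrogen and the conjugated diene would make the step strongly exothermic. It concluded that the transition state should lie early, with the carbon-nitrogen bonds only modestly stretched.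

Now let us walk the path from the reactant end, and you keep your eye on the two carbon-nitrogen bonds. We need two conventions for that. Unless something else is named, an energy here is an electronic energy at B3LYP-D3(BJ)/def2-SVP in the gas phase, and a barrier is counted from the minimum at the reactant end of the path. The bond orders are of Wiberg's kind, in the IAO basis.

Where do the two bonds stand near the start of the stretch? 4% into the stretch of the path in which the bonds change, the electronic energy at B3LYP-D3(BJ)/def2-SVP in the gas phase stands at 3.6 kcal/mol above the minimum at the reactant end of the path; C3-N5 is 1.58 Å long (bond order 0.88), C4-N1 is 1.60 Å long (0.88).

Where along the way does the top of the climb come? The transition state comes at 29% of the stretch of the path in which the bonds change.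

And what do the two bonds look like up there? 29% into the stretch of the path in which the bonds change, the electronic energy at B3LYP-D3(BJ)/def2-SVP in the gas phase stands at 10.5 kcal/mol above the minimum at the reactant end of the path; C3-N5 is 1.82 Å long (bond order 0.59), C4-N1 is 1.85 Å long (0.57).

How high is that top, then? At the saddle point you find a barrier in electronic energy above the minimum at the reactant end of the path at B3LYP-D3(BJ)/def2-SVP in the gas phase that comes to 10.5 kcal/mol. Beside it stands a barrier in electronic energy above the minimum at the reactant end of the path at ωB97M-V/def2-TZVP//B3LYP-D3(BJ)/def2-SVP in the gas phase that comes to 13.5 kcal/mol. The blind forecast of 32.0 kcal/mol for the barrier in electronic energy above the minimum at the reactant end of the path at B3LYP-D3(BJ)/def2-SVP in the gas phase came out 21.5 kcal/mol too high.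

As for the place of the saddle point on the path, the blind forecast that the transition state would be early holds: judged by how far the bond changes have come, the transition state is early. And the shape of the whole path? The forecast that the path would run in one stage holds: the path runs in one stage.

Now the question you should be asking about the two carbon-nitrogen bonds: do they change together or one after the other? Look for the moment at which each has gone through its midpoint. C3-N5 is half changed at 36% of the stretch of the path in which the bonds change, and C4-N1 is half changed at 35% of that stretch. At the transition state, C4-N1 and C3-N5 are about equally far along. On the sequence, the blind forecast that C3-N5 would change before C4-N1 along the path does not hold: along the path C4-N1 and C3-N5 change together.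

Now move on past the saddle point and look at the same two bonds once more, at the last point we shall take. 97% into the stretch of the path in which the bonds change, the electronic energy at B3LYP-D3(BJ)/def2-SVP in the gas phase stands at 20.8 kcal/mol below the minimum at the reactant end of the path; C3-N5 is 2.49 Å long (bond order 0.05), C4-N1 is 2.51 Å long (0.05).

At 97% of that stretch the path is not yet at its end: the energy there lies 11.0 kcal/mol above the minimum at the product end of the path. Overall, the calculation gives a reaction energy of -31.8 kcal/mol in electronic energy between the minima at the two ends of the path at B3LYP-D3(BJ)/def2-SVP in the gas phase. On the same geometries the more reliable ωB97M-V/def2-TZVP gives this step a reaction energy of -36.9 kcal/mol.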